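`Clc1cccc([C:3]#[N+:6][O-:1])c1.N#C[C:7]#[C:9]C#N`

Five atoms make up the ring in which the bonds change: C3, N6 and O1 on one side, C7 and C9 on the other. The reaction as drawn is `Clc1cccc([C:3]#[N+:6][O-:1])c1.N#C[C:7]#[C:9]C#N>>N#C[c:7]1[c:3](-c2cccc(Cl)c2)[n:6][o:1][c:9]1C#N`. As drawn, from left to right, this step is a 1,3-dipolar cycloaddition of a nitrile oxide to an alkyne.

The nitrile oxide offers a chain of three atoms. C3 carries the chlorophenyl ring, whose chlorine stands meta to C3, and is drawn with a triple bond to N6. N6 bears the formal positive charge, and O1, bound to N6, bears the formal negative charge. The alkyne offers C7 and C9, drawn with a triple bond between them, and each of the two carries a cyano group.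

Two bonds form, C3-C7 and O1-C9, and they close the ring. In the drawn product N6 and O1 stay bonded to each other, C3-N6 and C7-C9 are ring bonds, the chlorophenyl ring stays on C3, and the cyano groups stay on C7 and C9. Three things are open: where the transition state lies on the path, how high it stands, and how far the new bonds have come there.

What follows is electronic energy at B3LYP-D3(BJ)/def2-SVP in the gas phase, with each barrier counted from the complex of the two partners, wherever nothing else is named. Bond orders are Wiberg bond orders in the IAO basis. How far apart do C3 and C7 stand, and O1 and C9, at a point near the start of the stretch in which the bonds change? In the calculation, the point at 4% of the stretch of the path in which the bonds change has an electronic energy at B3LYP-D3(BJ)/def2-SVP in the gas phase of 9.6 kcal/mol above the complex of the two partners, with 2.57 Å for C3-C7 (bond order 0.07), 2.42 Å for O1-C9 (0.08).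

Where does the transition state lie, then? The calculation finds that the transition state is reached at 31% of the stretch of the path in which the bonds change.

How high does the transition state stand? The computed climb is a barrier of 14.6 kcal/mol above the complex of the two partners, in electronic energy at B3LYP-D3(BJ)/def2-SVP in the gas phase. Beside it stands a barrier of 15.0 kcal/mol above the complex of the two partners, in electronic energy at ωB97M-V/def2-TZVP//B3LYP-D3(BJ)/def2-SVP in the gas phase.

How far have the two new bonds come at the transition state? Early or late is judged here by the bond orders: on average the two forming bonds have come 21% of their way at the transition state (early under 40%, late over 60%), which makes it early; the place on the way, in per cent of the stretch, is a second measure. Along the path the bonds change in one stage.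

Then how long are the new bonds C3-C7 and O1-C9 on the product side of the transition state? On the computed path, the point at 98% of the stretch of the path in which the bonds change has an electronic energy at B3LYP-D3(BJ)/def2-SVP in the gas phase of 49.1 kcal/mol below the complex of the two partners, with 1.51 Å for C3-C7 (bond order 1.12), 1.45 Å for O1-C9 (1.05).

The point at 98% of that stretch is not the path's end: its energy stands 18.6 kcal/mol above the minimum at the product end of the path. The step has a -67.7 kcal/mol reaction energy between the minima at the two ends of the path, in electronic energy at B3LYP-D3(BJ)/def2-SVP in the gas phase. With the geometries unchanged, a better level, ωB97M-V/def2-TZVP, gives this step a reaction energy of -77.7 kcal/mol.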